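As drawn, `CO[c:3]1[c:4]([C@H]2COc3cc(O)ccc3C2)c[cH:5][c:11]([O:8][C:12](C)(C)[CH:1]=[CH2:6])[cH:9]1>>CO[C:3]1=[C:4]([C@H]2COc3cc(O)ccc3C2)C=[CH:5][C:11](=[O:8])[C@H:9]1[CH2:6][CH:1]=[C:12](C)C` places a methoxy group on C3 and the ether oxygen O8 on C11, and these two ring carbons are the neighbours of C9, which carries a hydrogen. C12, bonded to O8, bears two methyl groups and the vinyl group made up of C1 and C6. The terminal carbon C6 carries no substituent. Between the two drawn structures one bond forms and one breaks: C6-C9 forms and C12-O8 breaks. In the product O8-C11 rises to a double bond, C1-C12 rises to a double bond and C6-C1 becomes single.

As drawn, the step is a Claisen rearrangement of an allyl aryl ether.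

The forecaster reasoned that the loss of the intact aromatic ring would be the main cost of the step. It thought that the two methyl groups on C12 would weaken the C12-O8 bond and stabilise a partial positive charge on that carbon. The forecaster pictured a loose transition state with bond breaking ahead of bond making. The forecaster concluded that this should lower the barrier. It expected the C12-O8 bond to be stretched at the saddle point and the forming C6-C9 bond to be long there.

The optimised reactant has C12-O8 of length 1.45 Å at the start of the path, and the saddle point shows C6-C9 at 2.18 Å and C12-O8 at 2.14 Å in the transition structure. The product has C6-C9 measuring 1.57 Å in the path's last minimum. On the carbon-carbon contact, the blind forecast of 2.50 Å for C6-C9 at the transition state ended up 0.32 Å too long. The guess of 2.35 Å for C12-O8 proved 0.21 Å too long.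

How much bonding do these distances carry? The Wiberg bond orders were computed with GFN2-xTB. The two drawn changes appear as C6-C9 with a bond order of 0.34 at the saddle and C12-O8 with a bond order of 0.26. The oxygen and the allyl unit carry O8-C11 with a bond order of 1.44, C1-C12 with a bond order of 1.41 and C6-C1 with a bond order of 1.48. Inside the ring the saddle point has C11-C9 with a bond order of 1.18, C3-C9 with a bond order of 1.24 and C4-C3 with a bond order of 1.44.

How high, then, is the climb to this structure?

Behind both energies and geometries stands the neural network potential OrbMol v2. The zero is the starting minimum, in gas-phase electronic energy, unless noted. For this rearrangement the computation finds a barrier of 34.0 kcal/mol. The blind forecast of 30.0 kcal/mol for the barrier lay 4.0 kcal/mol too low. The step closes with a reaction energy that comes to 8.5 kcal/mol from one end of the path to the other. The path began from one starting conformer. The potential was built to copy ωB97M-V/def2-TZVPD. A fit to DFT on steps of this kind lowered the energy of the saddle point by three tenths of a kcal/mol.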